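`C[C:5]1=[C:8](C)N[C:4](=O)[C:9]1=O`

The bond to be made is C4-C8 and the bond to be broken is C4-C9, in the step `C[C:5]1=[C:8](C)N[C:4](=O)[C:9]1=O>>C[C:5](=[C:9]=O)[C@@:8]1(C)N[C:4]1=O`. A class means here the same pattern of bonds that form, break or change their order, between the same elements; its members are steps of two public data sets, computed anew.

What is the reactant? It is a five-membered ring built from C4, C9, C5, C8 and one nitrogen atom. The nitrogen carries a hydrogen and is bonded to C4 and to C8. C4 is a carbonyl carbon, and with the nitrogen beside it that makes an amide group within the ring. C9 is another carbonyl carbon, a ketone, bonded to C4 on one side and to C5 on the other. C5 and C8 share the ring's carbon-carbon double bond, and each of them bears one methyl group.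

Which atoms take part? All four are ring carbons: C4, C9, C5 and C8. C4 gives up C9 and takes C8 as its partner, and it keeps its oxygen and the nitrogen. In the same step C9-C5 rises to a double bond and C8-C5 drops to a single bond. The bonds to the nitrogen, the two oxygens and the methyl groups stay as drawn. At the saddle point the reacting atoms form a ring of four atoms.

What is new in the product? A three-membered ring of C4, C8 and the nitrogen, with C4 as its carbonyl carbon, now stands in place of the five-membered one. C8 has become a saturated ring carbon that bears a methyl group and C5. C5 bears its methyl group and is the end of a ketene, with C9 doubly bonded to C5 and to its oxygen.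

Barriers from the minimum at the reactant end of the path, in electronic energy, in the gas phase, on geometries optimised at B3LYP-D3(BJ)/def2-SVP. Between B3LYP/def2-SVP and B3LYP-D3(BJ)/def2-SVP this step's barrier moves by +0.4 kcal/mol: from 85.4 kcal/mol to 85.8 kcal/mol. The 808 steps of its class computed alike show -0.4 kcal/mol in the median for that change, eight of ten between -1.4 kcal/mol and +0.4 kcal/mol: this step lies at the upper edge of that span. The class's median move, -0.4 kcal/mol, is small: what counts on a next step of this class computed alike is the allowance: the barrier at B3LYP/def2-SVP with the median added came within 1.0 kcal/mol of the barrier at B3LYP-D3(BJ)/def2-SVP in eight of ten or more of these steps. This step's own sum, 85.0 kcal/mol, misses its barrier at B3LYP-D3(BJ)/def2-SVP by 0.8 kcal/mol: within the allowance; taken as it is, the barrier at B3LYP/def2-SVP misses that at B3LYP-D3(BJ)/def2-SVP by 0.4 kcal/mol; this step is itself among the 808 steps counted.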